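Which bonds have to change in `CC(=O)O[C:13]1=[CH:10][CH:7]=[C:5](C)[CH2:1][CH2:6]1.[CH:4]#[CH:2]>>CC(=O)O[c:13]1[cH:10][cH:7][c:5](C)[cH:1][cH:6]1.[CH2:4]=[CH2:2]`? H1-C4 and H6-C2 form; H1-C1 and C6-H6 break. Read the structures with care. The ring of the left-hand molecule has six atoms: C13, C10, C7, C5, C1 and C6. C5 bears the methyl group, and C13 bears the oxygen of the ester group. C1 and C6 are bonded to each other, and each carries two hydrogens, of which it gives up one. C4 and C2 are the two carbons of the triple bond, and each takes one hydrogen. In the ring, C1-C6 and C1-C5 gain double-bond character, and in the alkyne, C2-C4 drops from a triple to a double bond.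

As drawn, from left to right, this step is a transfer of two hydrogens from a cyclohexadiene to an alkyne, drawn as one step.

What has to be known before anyone quotes a barrier for this step? First, where the structures come from. The saddle point and the minima on both sides were optimised at B3LYP-D3(BJ)/def2-SVP, and every other level here is a single point on those geometries. Second, what each of those levels does to the barrier, and what the barrier then is. For any energy, the convention has to be plain as well: unless something else is named, an energy here is an electronic energy at B3LYP-D3(BJ)/def2-SVP in the gas phase and a barrier is counted from the separated molecules.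

What does the move to M06-2X/6-311+G(d,p) do? In electronic energy in the gas phase, the change from B3LYP-D3(BJ)/def2-SVP to M06-2X/6-311+G(d,p)//B3LYP-D3(BJ)/def2-SVP raises the barrier, counted from the separated molecules, by 10.6 kcal/mol.

And the move to M06-2X/def2-TZVP? In electronic energy in the gas phase, the change from B3LYP-D3(BJ)/def2-SVP to M06-2X/def2-TZVP//B3LYP-D3(BJ)/def2-SVP raises the barrier, counted from the separated molecules, by 11.0 kcal/mol.

And the move to ωB97M-V/def2-TZVP? In electronic energy in the gas phase, the change from B3LYP-D3(BJ)/def2-SVP to ωB97M-V/def2-TZVP//B3LYP-D3(BJ)/def2-SVP raises the barrier, counted from the separated molecules, by 11.6 kcal/mol.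

A shift leaves open where each barrier stands, so the barriers themselves have to be asked for. How high are they? With the saddle point and the minima on both sides kept as optimised at B3LYP-D3(BJ)/def2-SVP, the barrier in electronic energy above the separated molecules in the gas phase comes to 21.4 kcal/mol at B3LYP-D3(BJ)/def2-SVP, 32.0 kcal/mol at M06-2X/6-311+G(d,p), 32.4 kcal/mol at M06-2X/def2-TZVP and 33.0 kcal/mol at ωB97M-V/def2-TZVP.

One question remains: what separates the two molecules on the left from the two on the right, `CC(=O)Oc1ccc(C)cc1` and `C=C`? The level of the geometry itself supplies a reaction energy of -51.8 kcal/mol between the separate, relaxed molecules of the two sides, in electronic energy at B3LYP-D3(BJ)/def2-SVP in the gas phase. The first single point supplies a reaction energy of -45.5 kcal/mol between the separate, relaxed molecules of the two sides, in electronic energy at M06-2X/6-311+G(d,p)//B3LYP-D3(BJ)/def2-SVP in the gas phase. The second brings a reaction energy of -46.3 kcal/mol between the separate, relaxed molecules of the two sides, in electronic energy at M06-2X/def2-TZVP//B3LYP-D3(BJ)/def2-SVP in the gas phase. The third brings a reaction energy of -46.5 kcal/mol between the separate, relaxed molecules of the two sides, in electronic energy at ωB97M-V/def2-TZVP//B3LYP-D3(BJ)/def2-SVP in the gas phase.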